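`C[C:4](=O)[O:8][C:6](N)(O)[CH2:7][CH3:5]`

Three bonds have to break and one has to form: C5-H5 breaks, C6-C7 breaks, C4-O8 breaks, and C4-H5 forms. The reactant `C[C:4](=O)[O:8][C:6](N)(O)[CH2:7][CH3:5]` carries on C6 an amino group, a hydroxyl group, an ethyl chain that begins at C7, and the oxygen O8 of an acetate. C4 is the acyl carbon of that acetate. H5 sits on C5, the terminal carbon of the ethyl chain. Reading along the skeleton, the reacting atoms run C4, O8, C6, C7, C5, H5, so the passage of H5 to C4 joins the two ends of this chain. At the saddle point the reacting atoms form a ring of six atoms. Once the chain is cut at C6-C7 and at C4-O8, three fragments remain. C7 and C5 leave as `[CH2:5]=[CH2:7]`, in which C7-C5 rises to a double bond. C6 keeps its nitrogen, its hydroxyl group and O8, and C6-O8 rises to a double bond in `NC(=O)O`. The acyl carbon C4, now bearing the former H5, becomes `CC=O`. The whole step reads `C[C:4](=O)[O:8][C:6](N)(O)[CH2:7][CH3:5]>>N[C:6](O)=[O:8].[CH2:5]=[CH2:7].C[CH:4]=O`.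

The geometries of the saddle point and of the minima on both sides were optimised at B3LYP-D3(BJ)/def2-SVP in the gas phase; the other levels are single points on these structures. How high is the barrier at the geometry's own level? How much does the number move when the dispersion term is left out, and how much when another level takes over? A convention comes before the numbers: energies are given in electronic energy at B3LYP-D3(BJ)/def2-SVP in the gas phase, unless something else is named, and a barrier is counted from the minimum at the reactant end of the path. For the climb to the saddle point the calculation gives a barrier in electronic energy above the minimum at the reactant end of the path at B3LYP-D3(BJ)/def2-SVP in the gas phase that comes to 80.5 kcal/mol. The three fragments, held as the minimum at the product end, give a 26.2 kcal/mol reaction energy in electronic energy between the minima at the two ends of the path at B3LYP-D3(BJ)/def2-SVP in the gas phase.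

The next level in line keeps the basis set and omits the dispersion term. Here the calculation gives a barrier in electronic energy above the minimum at the reactant end of the path at B3LYP/def2-SVP//B3LYP-D3(BJ)/def2-SVP in the gas phase that comes to 81.5 kcal/mol, and beside it stands a 23.6 kcal/mol reaction energy in electronic energy between the minima at the two ends of the path at B3LYP/def2-SVP//B3LYP-D3(BJ)/def2-SVP in the gas phase. As for the part played by the correction, at B3LYP-D3(BJ)/def2-SVP, in electronic energy, the D3(BJ) dispersion term moves the barrier, counted from the minimum at the reactant end of the path, by 1.0 kcal/mol, which counts as about the same.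

The remaining level changes both functional and basis set. The calculation gives a barrier in electronic energy above the minimum at the reactant end of the path at M06-2X/def2-TZVP//B3LYP-D3(BJ)/def2-SVP in the gas phase that comes to 89.7 kcal/mol, and for the step as a whole a 29.4 kcal/mol reaction energy in electronic energy between the minima at the two ends of the path at M06-2X/def2-TZVP//B3LYP-D3(BJ)/def2-SVP in the gas phase. Set against the geometry's own level, going from B3LYP-D3(BJ)/def2-SVP to M06-2X/def2-TZVP//B3LYP-D3(BJ)/def2-SVP, in electronic energy in the gas phase, raises the barrier, counted from the minimum at the reactant end of the path, by 9.2 kcal/mol.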